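Start with the rings: each molecule here has a benzene ring bonded through a single bond to a second aromatic ring, and that bond is the axis. In each the step is a rotation about the bond between two aromatic rings, by way of the flat form. All the values in these notes come from one calculation. Both energies and geometries come from OrbMol v2, which is a neural network potential.

First is `O=c1[nH]c2c(ccc(c2)C#N)n1[C@H]1CC[C@H:1]([c:6]2[n:4](-[c:8]3[c:10](ccc[cH:7]3)Cl)[c:2](nn2)-[c:5]2ccncn2)CC1`, compound P. A five-membered ring with three nitrogens holds a chlorinated benzene ring through N4-C8. Of the four atoms beside the axis of compound P, C10 bears a chlorine, C7 bears a hydrogen, C6 bears a branched alkyl carbon and C2 bears an aryl ring. The alkyl carbon C1 belongs to a cyclohexane ring, whose far carbon holds a fused bicyclic unit with a carbonyl and a nitrile, and the aryl ring is a six-membered ring with two nitrogens, joined through C2-C5. In the flat form of compound P C6 lines up with C7, and C2 with C10.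

Next is `c1c[c:14](-[c:15]2cc(c[cH:13][c:12]2-[c:19]2[cH:17][nH]c[c:16]2[C@@H:18](n2ccnc2)c2ccc(Cl)cc2Cl)Cl)sc1`, compound Q. Here C19-C12 joins a pyrrole ring to a benzene ring that also carries a chlorine. Next to the axis of compound Q, C16 bears a branched alkyl carbon, C17 bears a hydrogen, C15 bears an aryl ring and C13 bears a hydrogen. The aryl ring is a thiophene, and the alkyl carbon holds an imidazole ring and a dichlorinated benzene ring. In the flat form of compound Q C16 lines up with C13, and C17 with C15.

Last is `COc1c[c:24]([Cl:26])[c:23]([cH:25]c1)-[c:21]1[n:20]n2c(c(C(CC)CC)cc2C)c(=O)[n:22]1C1CC1`, compound R. A five-membered ring shares an edge with a six-membered ring containing N20, N22 and a carbonyl, and C21 of that ring is bonded to C23 of a benzene ring with a methoxy group. Next to the axis of compound R, C25 bears a hydrogen, C24 bears a chlorine, N20 is bare and N22 bears a branched alkyl carbon. The alkyl carbon on N22 belongs to a cyclopropyl ring. At the top C24 of compound R faces N20 and C25 faces N22. On the edge where C24 of compound R faces N20, the closest contact at the top is Cl26···N20 at 2.81 Å.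

Keep one line on the method in mind too. The potential was built to copy ωB97M-V/def2-TZVPD. How do the barriers rank across the three?

Barriers start from the starting minimum, as gas-phase electronic energy. The calculation yields a 6.0 kcal/mol barrier for compound Q. Next on the list is a saddle point 14.9 kcal/mol above the start for compound R. The third entry is a saddle point 32.7 kcal/mol above the start for compound P. One starting conformer of each molecule was followed. Now line the three up. The barriers rise in the order compound Q, compound R, compound P.

On to the path of each one. The twist of one ring against the other of compound P goes from about 85° at the outset to 12° at the top and to about 70° at the finish, and at the top, where C6 of compound P meets C7, H1···H7 is down to 1.71 Å. C1-C6 of compound P turns as well on the way, and a turn about C2-C5 of compound P comes with the motion. The step of compound P ends 5.5 kcal/mol above its start. The angle between the two ring planes of compound Q is about 80° at the outset, 1° at the top and about 45° at the finish, and at the top, where C16 of compound Q meets C13, H18···H13 is down to 1.93 Å. The group joined through C15-C14 of compound Q turns as well. End minus start of compound Q is 0.3 kcal/mol, too little to call one the lower. The angle between the two ring planes of compound R reads 17° at the top, against about 65° at the outset and about 70° at the finish. The end minus the start of compound R is 0.6 kcal/mol, too little to call one the lower. One way over the top was found in each molecule, and more may exist. Before comparing the three, look again at the drawings, with their cyclohexane, thiophene and fused ring systems. These molecules differ in more than the groups next to the axis.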